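Read from `C/[N+:2]([CH2-:5])=[CH:4]\C#N.C[C:3]#[C:6]CO>>C[N:2]1[CH2:5][C:3](C)=[C:6](CO)[C@@H:4]1C#N`, the bonds to be made are C4-C6 and C5-C3, and the list of bonds to be broken is empty. The step drawn here, read from left to right, is a 1,3-dipolar cycloaddition of an azomethine ylide to an alkyne.

The ylide, `[CH2-:5]/[N+:2](C)=[CH:4]/C#N`, offers a three-atom unit: C5, N2 and C4. It carries both formal charges, the positive one on N2 and the negative one on C5, a methylene end with two hydrogens and no other substituent. N2 also bears a methyl group and is joined to C4 by a double bond, whose geometry is fixed in the drawing. C4 bears one hydrogen and a cyano group, so the two ends of the unit are different. The other molecule, `C[C:3]#[C:6]CO`, has its triple bond between C3 and C6, and its two ends are different as well. C3 bears a methyl group, and C6 bears a hydroxymethyl group, whose hydroxyl takes part in none of the bond changes as drawn. The step pairs the methylene end C5 with the methyl-bearing C3, and the cyano-bearing C4 with C6, the carbon that holds the hydroxymethyl group.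

The product, `C[C:3]1=[C:6](CO)[C@H:4](C#N)[N:2](C)[CH2:5]1`, is neutral and has a new five-membered ring made of N2, C5, C3, C6 and C4. C6-C3, a triple bond on the left, is a double bond in that ring, and the ylide's carbon-nitrogen double bond is a single bond. C4 is a stereocentre, drawn as one configuration, with its hydrogen and cyano group.

Barriers from the complex of the two partners, in electronic energy, in the gas phase, on geometries optimised at B3LYP-D3(BJ)/def2-SVP. The two molecules first bind to a complex that lies 6.5 kcal/mol below them at B3LYP-D3(BJ)/def2-SVP; from the separated molecules the saddle point stands at 0.6 kcal/mol: the barriers here count from the complex, where the climb starts. The depth of the complex is no sharp number here: in a double-zeta basis close partners borrow each other's basis functions, and that lowers both the complex and the transition state by a few kcal/mol against the separated molecules. From B3LYP-D3(BJ)/def2-SVP to B3LYP-D3(BJ)/def2-TZVP this step's barrier goes from 7.1 kcal/mol to 8.2 kcal/mol: by +1.1 kcal/mol. Its class, 137 steps computed alike, has a median of +0.9 kcal/mol for that change, with eight of ten from +0.2 kcal/mol to +1.4 kcal/mol: this step lies inside that span. For a next step of this class computed alike: add the class's median to the barrier at B3LYP-D3(BJ)/def2-SVP and allow for 0.7 kcal/mol: in eight of ten or more of these steps the sum lay that near the barrier at B3LYP-D3(BJ)/def2-TZVP. On this step itself 7.1 kcal/mol with the median added gives 8.0 kcal/mol, 0.2 kcal/mol from the 8.2 kcal/mol at B3LYP-D3(BJ)/def2-TZVP: within that allowance; without the median added the miss is 1.1 kcal/mol; this step is itself among the 137 steps counted.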